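The ring of six reacting atoms in `c1coc(/[CH:1]=[CH:6]/[CH:5]=[CH2:3])c1.CNC(=O)[CH:4]=[CH2:7]>>CNC(=O)[C@@H:4]1[C@H:1](c2ccco2)[CH:6]=[CH:5][CH2:3][CH2:7]1` runs C1, C6, C5, C3, C7, C4 and back to C1. The step drawn here, read from left to right, is a Diels-Alder reaction. The diene `[CH2:3]=[CH:5]/[CH:6]=[CH:1]/c1ccco1` carries the furan ring on C1 and ends in a methylene group at C3. The dienophile `[CH2:7]=[CH:4]C(=O)NC` carries the methylcarbamoyl group on C4 and ends in a methylene group at C7. Two bonds form, C3-C7 and C1-C4. C5-C6 rises to a double bond, while C3-C5, C6-C1 and C7-C4 each drop to a single bond. In the product `CNC(=O)[C@H:4]1[CH2:7][CH2:3][CH:5]=[CH:6][C@H:1]1c1ccco1`, C1 and C4 are neighbours in a new six-membered ring, and the furan ring and the methylcarbamoyl group stand on these two atoms. The transition state is endo with respect to the methylcarbamoyl group, and s-cis at the carbonyl group on C4.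

This one saddle point can be quoted with several barriers, all correct, and the structures alone leave the numbers open. How high is the barrier? What becomes of that number when the geometries stay and the energy method changes? And what energy separates the two ends of the path?

A number needs a convention, and here the level is ωB97M-V/def2-TZVP//B3LYP-D3(BJ)/def2-SVP in the gas phase, energies are told in electronic energy and a barrier is measured from the separated molecules, save where something else is named. For this saddle point the calculation gives a 15.2 kcal/mol barrier at ωB97M-V/def2-TZVP//B3LYP-D3(BJ)/def2-SVP in the gas phase, in electronic energy, above the separated molecules.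

The level of theory is the next thing to vary, with each structure kept as it is. On the geometries optimised at B3LYP-D3(BJ)/def2-SVP, the saddle point's and those of the minima on both sides, the barrier in electronic energy above the separated molecules in the gas phase comes to 7.8 kcal/mol at B3LYP-D3(BJ)/def2-SVP, 11.1 kcal/mol at M06-2X/6-31G(d), 14.6 kcal/mol at M06-2X/def2-TZVP, 15.8 kcal/mol at ωB97X-D/def2-TZVP and 15.2 kcal/mol at ωB97M-V/def2-TZVP. For a first pair of levels, in electronic energy in the gas phase, the change from B3LYP-D3(BJ)/def2-SVP to M06-2X/6-31G(d)//B3LYP-D3(BJ)/def2-SVP raises the barrier, counted from the separated molecules, by 3.3 kcal/mol. For a second pair, in electronic energy in the gas phase, the change from B3LYP-D3(BJ)/def2-SVP to M06-2X/def2-TZVP//B3LYP-D3(BJ)/def2-SVP raises the barrier, counted from the separated molecules, by 6.8 kcal/mol. For a third pair, in electronic energy in the gas phase, the change from B3LYP-D3(BJ)/def2-SVP to ωB97X-D/def2-TZVP//B3LYP-D3(BJ)/def2-SVP raises the barrier, counted from the separated molecules, by 8.0 kcal/mol.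

The path ends at the ring drawn above, with the new bonds C3-C7 and C1-C4 in place. The step shows a reaction energy of -30.0 kcal/mol at B3LYP-D3(BJ)/def2-SVP in the gas phase, in electronic energy, between the minima at the two ends of the path. It has a reaction energy of -35.3 kcal/mol at ωB97M-V/def2-TZVP//B3LYP-D3(BJ)/def2-SVP in the gas phase, in electronic energy, between the minima at the two ends of the path.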